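How does this ring give up its two hydrogens, and how high is the climb on the way?

Good question, so let us start with the drawing: `CN1[CH2:9][C:5](C(F)(F)F)=[C:7](C)[CH2:6]1>>Cn1[cH:9][c:5](C(F)(F)F)[c:7](C)[cH:6]1.[H][H]`. The ring nitrogen carries a methyl group and has C9 and C6 as its neighbours. C9 bears H9 and C6 bears H6. Next to C9 stands C5, which carries the trifluoromethyl group. Next to C6 stands C7, which carries a methyl group, and C5 and C7 are joined by the drawn double bond. The step drawn here, read from left to right, is a loss of dihydrogen from a five-membered ring (a 1,4-elimination across the ring). Comparing the two sides of the arrow, H9-C9 breaks, C6-H6 breaks and H9-H6 forms. In the ring, C9-C5 gains double-bond character, C7-C6 gains double-bond character and C5-C7 drops to a single bond.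

What might one expect from these structures alone? The forecaster reasoned that the two hydrogens would be pushed toward each other in a cyclic array, and it expected the stabilization of the product to be scarcely available at that stage. The forecaster thought that the nitrogen lone pair would ease the climb only modestly. It reasoned that H9-C9 would stretch substantially while H9-H6 would still be unfinished, and it concluded that H9-C9 would change before H9-H6. The transition state was expected to be central, since the ring would have only partly flattened and the hydrogens would not yet have reached the separated molecule. A single saddle with no intermediate was expected, so the path should run in one stage.

Now to the path itself: barriers are counted from the minimum at the reactant end of the path; unless something else is named they are given in electronic energy, in the gas phase, at B3LYP-D3(BJ)/def2-SVP. Bond orders are Wiberg bond orders in the IAO basis and charges are IAO charges.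

Take H9-H6, H9-C9 and C6-H6 in turn: 27% into the stretch of the path in which the bonds change, the electronic energy at B3LYP-D3(BJ)/def2-SVP in the gas phase stands at 43.0 kcal/mol above the minimum at the reactant end of the path; H9-H6 is 1.28 Å long (bond order 0.24), H9-C9 is 1.40 Å long (0.63), C6-H6 is 1.41 Å long (0.62).

Where does the transition state lie? The transition state comes at 36% of the stretch of the path in which the bonds change. The blind forecast that the transition state would be central holds: the three forming and breaking bonds have made 45% of their change in bond order at the transition state, on average: by that measure (under 40% early, over 60% late) it is central; where it lies on the way, in per cent of the stretch, is another measure.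

How high is that saddle? The calculation gives a barrier of 48.4 kcal/mol in electronic energy above the minimum at the reactant end of the path at ωB97M-V/def2-TZVP//B3LYP-D3(BJ)/def2-SVP in the gas phase. The geometry's own energies show a barrier of 46.1 kcal/mol in electronic energy above the minimum at the reactant end of the path at B3LYP-D3(BJ)/def2-SVP in the gas phase. The blind forecast of 42.0 kcal/mol for the barrier in electronic energy above the minimum at the reactant end of the path at B3LYP-D3(BJ)/def2-SVP in the gas phase was 4.1 kcal/mol too low.

Do C6-H6 and H9-C9 change together, or one after the other? Along the path C6-H6 and H9-C9 change together. The blind forecast that H9-C9 would change before H9-H6 along the path has the numbers leaning in its favour: the bond orders put H9-C9 ahead, though not by enough on every measure for a firm call. On the shape of the path, the forecast that the path would run in one stage holds: along the path the bonds change in one stage.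

Turn back to H9-H6, H9-C9 and C6-H6 once more: 99% into the stretch of the path in which the bonds change, the electronic energy at B3LYP-D3(BJ)/def2-SVP in the gas phase stands at 14.9 kcal/mol above the minimum at the reactant end of the path; H9-H6 is 0.77 Å long (bond order 0.93), H9-C9 is 2.14 Å long (0.04), C6-H6 is 2.14 Å long (0.04).

At 99% of that stretch the path is not yet at its end: the energy there lies 12.7 kcal/mol above the minimum at the product end of the path. The step comes with a reaction energy of 2.2 kcal/mol in electronic energy between the minima at the two ends of the path at B3LYP-D3(BJ)/def2-SVP in the gas phase.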